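I start from the bonds in `C[C:6]1=[N+:4]([O-:2])CCC1.C[N:3]=[CH2:9]>>C[C@:6]12CCC[N:4]1[O:2][N:3](C)[CH2:9]2`. C6-C9 has to form. O2-N3 has to form. Nothing is drawn as breaking outright, but two double bonds go. C6-N4 drops to a single bond. C9-N3 drops to a single bond.

Now the partners, one at a time. The nitrone is `C[C:6]1=[N+:4]([O-:2])CCC1`. Its ring holds one nitrogen and four carbons. A methyl group stands on the ring carbon that carries the double bond. That carbon is C6, and its double bond goes to N4. N4 bears the formal positive charge. O2 is bonded to N4 and bears the formal negative charge. The imine is `[CH2:9]=[N:3]C`. C9 is a methylene end, double-bonded to N3. N3 bears a methyl group.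

So I pair the ends. C6 meets C9, and O2 meets N3. Then C6 is joined to C9, C9 to N3, N3 to O2, O2 to N4 and N4 to C6, so a ring closes. C6 ends up bonded to its methyl group, a ring carbon, N4 and C9. O2 starts with one bond, to N4, and ends with two, to N4 and N3. N3 ends up bonded to C9, O2 and its methyl group. The formal charges on N4 and O2 are gone. That gives the product `CN1C[C@@]2(C)CCCN2O1`.

The step drawn here, read from left to right, is a 1,3-dipolar cycloaddition of a nitrone to an imine. This way round is computed here as a rival to the other one; whether partners of these two kinds take it in an experiment is not said here.

The transition state I follow is exo. The path has a single stage.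

Now I walk along it. I fix my footing: the level is B3LYP-D3(BJ)/def2-SVP in the gas phase and the energies are given in electronic energy, unless something else is named; a barrier is counted from the complex of the two partners. I fix my yardstick as well: the bond orders are of Wiberg's kind, in the IAO basis.

The atoms to watch are C6 and C9, then O2 and N3. At 50% of the stretch of the path in which the bonds change the electronic energy at B3LYP-D3(BJ)/def2-SVP in the gas phase is 28.0 kcal/mol above the complex of the two partners, with C6-C9 at 1.95 Å (bond order 0.50), O2-N3 at 2.15 Å (0.32).

Where does the transition state lie? The transition state lies at 53% of the stretch of the path in which the bonds change.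

How high is it? The calculation gives a barrier of 28.2 kcal/mol in electronic energy above the complex of the two partners at B3LYP-D3(BJ)/def2-SVP in the gas phase. Beside that stands a barrier of 30.6 kcal/mol in electronic energy above the complex of the two partners at ωB97M-V/def2-TZVP//B3LYP-D3(BJ)/def2-SVP in the gas phase.

How far have the bond changes come there? Judged by how far the bond changes have come at the transition state, 49% on average (under 40% early, over 60% late), the transition state is central; the per cent of the stretch says where it lies on the way, which is another measure.

Then I turn back to C6 and C9, and to O2 and N3. At 99% of the stretch of the path in which the bonds change the electronic energy at B3LYP-D3(BJ)/def2-SVP in the gas phase is 18.2 kcal/mol above the complex of the two partners, with C6-C9 at 1.57 Å (bond order 0.93), O2-N3 at 1.56 Å (0.84).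

At 99% of that stretch the path is not yet at its end: the energy there lies 3.4 kcal/mol above the minimum at the product end of the path. The step carries a reaction energy of 14.8 kcal/mol in electronic energy between the minima at the two ends of the path at B3LYP-D3(BJ)/def2-SVP in the gas phase.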